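`C=CC[N+:3](=[CH2:2])[O-:5].C/[CH:9]=[CH:1]/C>>C=CC[N:3]1[CH2:2][C@@H:9](C)[C@H:1](C)[O:5]1`

`C=CC[N+:3](=[CH2:2])[O-:5].C/[CH:1]=[CH:9]/[N+](=O)[O-]>>C=CC[N:3]1[CH2:2][C@@H:9]([N+](=O)[O-])[C@H:1](C)[O:5]1`

The two reactions shown share their class: either one, taken from left to right as drawn, is a 1,3-dipolar cycloaddition of a nitrone to an alkene.

Same in both: the left-hand side holds the nitrone `C=CC[N+:3](=[CH2:2])[O-:5]`, where N3 bears the allyl chain and a double bond to the methylene end C2, and O5 is bonded to N3, with a positive formal charge on N3 and a negative one on O5. Its partner is an alkene with the double bond C9-C1, and C1 bears a methyl group. In the methyl member that alkene is `C/[CH:9]=[CH:1]/C`; in the nitro member it is `C/[CH:1]=[CH:9]/[N+](=O)[O-]`. The right-hand side of each member is one neutral molecule: `C=CC[N:3]1[CH2:2][C@@H:9](C)[C@H:1](C)[O:5]1` for the methyl member and `C=CC[N:3]1[CH2:2][C@@H:9]([N+](=O)[O-])[C@H:1](C)[O:5]1` for the nitro member. The bond changes are shared by both members. C2-C9 forms and O5-C1 forms, two new bonds that close a ring of five atoms: N3, C2, C9, C1 and O5. C2-N3 drops to a single bond, C9-C1 drops to a single bond, and the formal charges on N3 and O5 are gone. The one group changed is the group on C9: a methyl group in the methyl member, a nitro group in the nitro member. It stands directly on an atom whose bonds change, on both sides of the reaction; on the right-hand side C9 is a ring carbon between C2 and C1.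

Lower means further towards the negative; at 1.0 kcal/mol or less apart, two reaction energies are too close to call; the four reaction energies are electronic energies, computed at B3LYP-D3(BJ)/def2-SVP; either member's reaction energy is a difference between the separate, relaxed molecules of the two sides: right-hand side less left-hand side; reactants and products keep their gas-phase structures, and the solvent model is applied to these in a single-point calculation. In the gas phase the methyl member shows a reaction energy of -31.8 kcal/mol, the nitro member one of -31.9 kcal/mol; neither is named as the lower, since 0.1 kcal/mol is too close to call. The reaction energies in a conductor-like polarizable continuum model of toluene are -30.4 kcal/mol (the methyl member) and -29.3 kcal/mol (the nitro member); the two differ by 1.1 kcal/mol, with the methyl member the lower. The difference, the nitro member's reaction energy less the methyl member's, is itself a reaction energy: that of a formal exchange, the nitro member's reaction run forwards and the methyl member's run backwards. Putting the conductor-like model of toluene in place of the gas phase shifts the methyl member's reaction energy by +1.4 kcal/mol and the nitro member's by +2.6 kcal/mol; the difference between the two changes by 1.2 kcal/mol, from -0.1 kcal/mol to +1.1 kcal/mol. The count for this class covers 286 pairs built from 353 reactions: by size, reaction energies shift by 2.1 kcal/mol in the median and differences change by 0.4 kcal/mol; eight in ten differences change by no more than 0.7 kcal/mol; 195 pairs can be ranked in the gas phase, and in the conductor-like model of toluene the ranking is unchanged in 176, reversed in none and lost, as too close, in 19; this pair was itself counted. Given a further pair from this class, the difference in the gas phase serves as the estimate in the conductor-like model of toluene, to within 0.7 kcal/mol eight times out of ten; of the 195 ranked pairs the ranking survives in 176; for a single reaction energy the median shift is 2.1 kcal/mol, two times the difference's 0.4 kcal/mol or more; agreement between the two settings is counted; the accuracy of the continuum model is a separate matter. For this pair the rule is off by 1.2 kcal/mol, a miss outside the 0.7 kcal/mol that covers eight pairs in ten; and a ranking is possible in the conductor-like model of toluene (the methyl member lower) but not in the gas phase.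

How often such an estimate holds was counted on some computed cases of the class; for further cases it may hold less often.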